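Let us write the step on the board and read it slowly: `Fc1ccccc1[NH2+:5][BH3-:9].C[C:8](CF)=[O:6]>>Fc1ccccc1[NH:5][BH2:9].C[C@H:8](CF)[OH:6]`. On the left, `[BH3-:9][NH2+:5]c1ccccc1F` has a benzene ring on N5, and the ring carbon next to the one bonded to N5 bears a fluorine. N5 also carries two hydrogens, H5 among them, and it is bonded to B9, which carries three hydrogens, H9 among them. As drawn, N5 holds a formal positive charge and B9 a formal negative charge. The partner, `C[C:8](=[O:6])CF`, has C8 doubly bonded to O6, and C8 also bears a methyl group and a fluoromethyl group.

As drawn, from left to right, this step is a transfer of two hydrogens from an amine borane to a carbonyl group.

On the right, the former H9 sits on C8 and the former H5 sits on O6. B9 keeps two hydrogens, N5 keeps one, and C8 now bears four different groups. So H9-C8 and H5-O6 form, H5-N5 and B9-H9 break, and C8-O6 drops to a single bond. We need two conventions for the walk along the path. Bond orders are Wiberg bond orders in the IAO basis and charges are IAO charges. Here the level is B3LYP-D3(BJ)/def2-SVP in the gas phase, energies are told in electronic energy and a barrier is measured from the complex of the two partners, save where something else is named.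

Our eyes stay on H9, between B9 and C8, and on H5, between N5 and O6. At 25% of the stretch of the path in which the bonds change, the electronic energy at B3LYP-D3(BJ)/def2-SVP in the gas phase is 11.0 kcal/mol above the complex of the two partners, with H5-O6 at 1.45 Å (bond order 0.22), H9-C8 at 1.50 Å (0.30), H5-N5 at 1.09 Å (0.66), B9-H9 at 1.30 Å (0.63).

Where does the transition state lie? 29% of the stretch of the path in which the bonds change lies before the transition state. At that saddle point the calculation finds an 11.4 kcal/mol barrier at B3LYP-D3(BJ)/def2-SVP in the gas phase, in electronic energy, above the complex of the two partners. Right beside it stands a 15.3 kcal/mol barrier at ωB97M-V/def2-TZVP//B3LYP-D3(BJ)/def2-SVP in the gas phase, in electronic energy, above the complex of the two partners.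

How far have the four bonds come there? The four forming and breaking bonds have made 36% of their change in bond order at the transition state, on average: by that measure (under 40% early, over 60% late) it is early; where it lies on the way, in per cent of the stretch, is another measure. The path has a single stage.

How do B9-H9 and H9-C8, the two bonds on H9, stand against each other at the transition state? B9-H9 and H9-C8 are about equally far along at the transition state. And the two bonds on H5, H5-N5 and H5-O6, at that same point? H5-O6 and H5-N5 are about equally far along at the transition state.

Do these two change together or one after the other along the path? Along the path H5-O6 and H5-N5 change together. Where along the stretch does each of them reach the middle of its change? H5-O6 reaches half of its change at 34% of the stretch of the path in which the bonds change, and H5-N5 reaches half of its change at 34% of that stretch.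

Now we turn to H5-N5 and B9-H9, the two bonds that break. At 73% of the stretch of the path in which the bonds change, the electronic energy at B3LYP-D3(BJ)/def2-SVP in the gas phase is 7.3 kcal/mol below the complex of the two partners, with H5-O6 at 0.98 Å (bond order 0.79), H9-C8 at 1.11 Å (0.84), H5-N5 at 1.88 Å (0.08), B9-H9 at 1.83 Å (0.09). At 73% of that stretch the path is not yet at its end: the energy there lies 8.4 kcal/mol above the minimum at the product end of the path. For the step as a whole we compute a reaction energy of -15.7 kcal/mol at B3LYP-D3(BJ)/def2-SVP in the gas phase, in electronic energy, between the minima at the two ends of the path.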